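Bonds to make and break in `Cc1cc[c:2](-[c:5]2[n:8][o:1][c:9](=O)[o:7]2)o1>>Cc1cc[c:2]([N:8]=[C:5]=[O:7])o1.O=[C:9]=[O:1]`: C2-N8 forms, while C2-C5, N8-O1 and C9-O7 break. That is one new bond and three lost ones, all in the same step.

Note to self: read the left side properly. C2 is the furan ring carbon that carries the heterocycle, and the methyl group stands on the other carbon next to the furan oxygen. No bond at the methyl group changes. The heterocycle is a five-membered ring that runs C5, N8, O1, C9, O7 and back to C5. C5 bears the furan, N8 has no substituent outside the ring, and C9 carries an exocyclic carbonyl oxygen, the one oxygen outside the furan without a label.

Now the right side. The ring opens at N8-O1 and at C9-O7, and these cuts divide its atoms into the pair C9, O1 and the trio N8, C5, O7. The pair leaves with the carbonyl oxygen as carbon dioxide, so O1-C9 rises to a double bond. The trio stays with the furan as an isocyanate group: N8 is bonded to C2 and doubly bonded to C5, and C5 is doubly bonded to O7, so C5-O7 rises to a double bond. Seen from the furan, C2 swaps its partner: C5 in the reactant, N8 in the product. The furan moves across from a carbon to the neighbouring nitrogen as the ring falls apart.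

How high is the pass for all this?

Each number in a solvent rests on single points at the gas-phase geometries, in electronic energy at B3LYP-D3(BJ)/def2-SVP, and is set against the gas phase; the barrier is counted from the minimum at the reactant end of the path; up to 0.5 kcal/mol counts as about the same. The calculation gives a barrier of 39.0 kcal/mol in the gas phase for this step. In the conductor-like model acetonitrile lowers the barrier by 1.4 kcal/mol and toluene lowers it by 0.7 kcal/mol. In SMD acetonitrile lowers the barrier by 1.7 kcal/mol and toluene lowers it by 0.8 kcal/mol. For each solvent the two continuum models, the conductor-like one and SMD, give barriers within 0.5 kcal/mol of each other. By charge is meant the IAO charge. The labelled atoms are C2 of the furan ring and C5, N8, O1, C9 and O7 of the heterocycle; at them C2-N8 forms, C2-C5, N8-O1 and C9-O7 break, and C5-O7 and O1-C9 rise to double bonds. The labelled atoms bear 0.42 e more charge, whatever its sign, at the transition state than at the reactant end of the path. In every 100 steps computed alike whose labelled atoms bear over 0.10 e more charge, signs aside, at the transition state, acetonitrile in the conductor-like model lowers the barrier in 62, raises it in 17 and leaves it about the same in 21: this step belongs to the 62 with the lower barrier; in SMD acetonitrile lowers this step's barrier.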